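`CC(=O)[CH:9]=[N+:2]=[N-:8].COC[N:7]=[CH2:5]`

Five reacting atoms make up the ring at the saddle point of this step, in which the bonds change: C9, N2 and N8 of `CC(=O)C=[N+]=[N-]`, with C5 and N7 of `C=NCOC`. The whole reaction, with its labels, is `CC(=O)[CH:9]=[N+:2]=[N-:8].COC[N:7]=[CH2:5]>>COC[N:7]1[N:8]=[N:2][C@@H:9](C(C)=O)[CH2:5]1`. The step drawn here, read from left to right, is a 1,3-dipolar cycloaddition of a diazo compound to an imine.

The labels can be read straight from the drawing. C9 carries the acetyl group and joins the methylene end C5, and the terminal nitrogen N8 joins N7, which carries the methoxymethyl group. Two bonds form, C9-C5 and N8-N7. C5-N7 drops to a single bond, and so does C9-N2. The product `COC[N:7]1[CH2:5][C@H:9](C(C)=O)[N:2]=[N:8]1` contains a five-membered ring. At the saddle point the carbonyl group on C9 is s-trans, with its oxygen on the side of its bond to C9 away from the double bond C9-N2.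

The saddle point and the minima on both sides were optimised at B3LYP-D3(BJ)/def2-SVP. Single points at PBE0-D3(BJ)/def2-SVP and ωB97M-V/def2-TZVP were then taken on those same geometries. What does each of these two levels do to the barrier, and what barrier stands at each level? Energies are given in electronic energy at B3LYP-D3(BJ)/def2-SVP in the gas phase and a barrier is counted from the separated molecules, unless something else is named.

Take the shifts in turn. In electronic energy in the gas phase, the change from B3LYP-D3(BJ)/def2-SVP to PBE0-D3(BJ)/def2-SVP//B3LYP-D3(BJ)/def2-SVP lowers the barrier, counted from the separated molecules, by 1.2 kcal/mol. For the second single-point level, in electronic energy in the gas phase, the change from B3LYP-D3(BJ)/def2-SVP to ωB97M-V/def2-TZVP//B3LYP-D3(BJ)/def2-SVP raises the barrier, counted from the separated molecules, by 2.4 kcal/mol.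

Now the barriers themselves, beginning at the level of the geometry. Here the calculation has a barrier of 16.0 kcal/mol at B3LYP-D3(BJ)/def2-SVP in the gas phase, in electronic energy, above the separated molecules. Next comes a barrier of 14.8 kcal/mol at PBE0-D3(BJ)/def2-SVP//B3LYP-D3(BJ)/def2-SVP in the gas phase, in electronic energy, above the separated molecules. The third entry is a barrier of 18.4 kcal/mol at ωB97M-V/def2-TZVP//B3LYP-D3(BJ)/def2-SVP in the gas phase, in electronic energy, above the separated molecules.

What reaction energy does each level assign to the step? The level of the geometry has a reaction energy of -25.8 kcal/mol at B3LYP-D3(BJ)/def2-SVP in the gas phase, in electronic energy, between the separate, relaxed molecules of the two sides. Next stands a reaction energy of -34.5 kcal/mol at PBE0-D3(BJ)/def2-SVP//B3LYP-D3(BJ)/def2-SVP in the gas phase, in electronic energy, between the separate, relaxed molecules of the two sides. The last of the three is a reaction energy of -27.5 kcal/mol at ωB97M-V/def2-TZVP//B3LYP-D3(BJ)/def2-SVP in the gas phase, in electronic energy, between the separate, relaxed molecules of the two sides.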